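Notes on one saddle point, reaction as drawn: `COc1cccc([C:7](=[O:3])[CH:4]=[C:6]=[O:9])c1.C[CH:2]=[O:5]>>COc1cccc([C:7]2=[CH:4][C:6](=[O:9])[O:5][C@H:2](C)[O:3]2)c1`.

Two bonds have to be made, O3-C2 and C6-O5, and no bond breaks outright. The rest of the drawing rearranges around them: C2-O5 drops to a single bond, O3-C7 drops to a single bond, C4-C6 drops to a single bond, and C7-C4 rises to a double bond. C2 ends up bonded to both O3 and O5, and C6 keeps O9 as its carbonyl oxygen. The new ring of the product `COc1cccc(C2=CC(=O)O[C@H](C)O2)c1` has six members. As drawn, from left to right, this step is a [4+2] cycloaddition of an alpha-oxoketene with a carbonyl compound to a 1,3-dioxin-4-one.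

What I want to pin down for later: how high is this barrier, and what does "the barrier" refer to? Which kind of energy goes with it, and from which zero is it counted? It is the same saddle point each time, and every number quoted needs its labels attached.

Start with the baseline. Barriers are counted from the separated molecules; unless something else is named they are given in electronic energy, in the gas phase, at ωB97M-V/def2-TZVP//B3LYP-D3(BJ)/def2-SVP. On those terms the calculation gives a 2.7 kcal/mol barrier in electronic energy above the separated molecules at ωB97M-V/def2-TZVP//B3LYP-D3(BJ)/def2-SVP in the gas phase.

Now the kinds of energy, one rung at a time, starting from that bare number. The next rung is a 4.5 kcal/mol barrier in electronic energy with zero-point energy above the separated molecules at ωB97M-V/def2-TZVP//B3LYP-D3(BJ)/def2-SVP in the gas phase. Then comes a 3.8 kcal/mol barrier in enthalpy above the separated molecules at ωB97M-V/def2-TZVP//B3LYP-D3(BJ)/def2-SVP in the gas phase.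

What comes next is the activation quantity that enters transition state theory for the rate: the Gibbs difference between the transition state and the starting species at a given temperature and standard state.

The plain version here is a 17.0 kcal/mol barrier in free energy (harmonic, 1 atm) above the separated molecules at ωB97M-V/def2-TZVP//B3LYP-D3(BJ)/def2-SVP in the gas phase. A different treatment of the low modes gives a 17.5 kcal/mol barrier in free energy (low modes after Grimme, 1 atm) above the separated molecules at ωB97M-V/def2-TZVP//B3LYP-D3(BJ)/def2-SVP in the gas phase. For the other standard state the calculation has a 15.1 kcal/mol barrier in free energy (harmonic, 1 M) above the separated molecules at ωB97M-V/def2-TZVP//B3LYP-D3(BJ)/def2-SVP in the gas phase and a 15.6 kcal/mol barrier in free energy (low modes after Grimme, 1 M) above the separated molecules at ωB97M-V/def2-TZVP//B3LYP-D3(BJ)/def2-SVP in the gas phase.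

Everything so far was counted from the separated molecules. There is a second place to count from. The same saddle point carries an 8.4 kcal/mol barrier in electronic energy above the complex of the two partners at ωB97M-V/def2-TZVP//B3LYP-D3(BJ)/def2-SVP in the gas phase. Its free-energy companion is an 11.0 kcal/mol barrier in free energy (low modes after Grimme, 1 atm) above the complex of the two partners at ωB97M-V/def2-TZVP//B3LYP-D3(BJ)/def2-SVP in the gas phase.

Next, the gap between the two zeros itself. Counted from the complex of the two partners the barrier in electronic energy at B3LYP-D3(BJ)/def2-SVP in the gas phase is 7.4 kcal/mol higher than counted from the separated molecules. The depth of the complex is no sharp number here: in a double-zeta basis close partners borrow each other's basis functions, and that lowers both the complex and the transition state by a few kcal/mol against the separated molecules.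

Where does the step lead? The path has a reaction energy of -26.6 kcal/mol in electronic energy between the minima at the two ends of the path at B3LYP-D3(BJ)/def2-SVP in the gas phase. The step shows a reaction energy of -26.9 kcal/mol in electronic energy between the minima at the two ends of the path at ωB97M-V/def2-TZVP//B3LYP-D3(BJ)/def2-SVP in the gas phase.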